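`[H]/N=[CH:9]\[C:4](C)=[C:1](\N)[O:2]C`

Which bonds change in this step, and how far is its barrier corrected?

The ring of atoms in which the bonds change has four members at the saddle point: C1, C4, C9 and O2, in the reaction `[H]/N=[CH:9]\[C:4](C)=[C:1](\N)[O:2]C>>[H]/N=[CH:9]\[O:2]C.C[C:4]#[C:1]N`. The steps classed with this one are steps that start from one molecule, taken from a public data set and computed anew; they share one pattern of bonds with it: a carbon-oxygen bond forms, a carbon-carbon bond breaks, a carbon-oxygen bond breaks and a carbon-carbon double bond becomes a triple bond. Membership goes by the changing bonds and by which of them share an atom, not by what else the molecule bears; the largest member has 10 non-hydrogen atoms.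

Let us read the reactant atom by atom. It is a single open-chain molecule, with no ring as drawn and no formal charge on any atom. A carbon-carbon double bond joins C1 to C4, and neither of these two carbons bears a hydrogen. C1 carries an amino group and O2, and O2 carries a methyl group. C4 carries a methyl group and C9. C9 bears one hydrogen and is doubly bonded to a nitrogen that has a hydrogen of its own. In the reactant, O2 and C9 are joined through a chain of three bonds, by way of C1 and C4.

Now the changes. C1-O2 breaks and C4-C9 breaks. C9-O2 forms. C1-C4 rises to a triple bond. Two molecules result. In one, C9 now bears the methoxy oxygen O2 beside its nitrogen. In the other, C1 bears the amino group and C4 bears the methyl group, one at each end of the new triple bond.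

Both barriers count from the minimum at the reactant end of the path, at B3LYP-D3(BJ)/def2-SVP in the gas phase, with geometries and harmonic frequencies of that level; in this class one molecule passes through the saddle point. Vibrations keep half a quantum each even at absolute zero: the zero-point energy; its change on the way to the saddle point goes into the barrier. A correction of -3.4 kcal/mol leads from this step's barrier of 82.3 kcal/mol in electronic energy to 78.9 kcal/mol with zero-point energy. 78 of this class's steps give a median correction of -3.4 kcal/mol; their middle four fifths span -4.2 kcal/mol to -2.4 kcal/mol; the step told here lies inside that range. The rule to carry over: electronic barrier less 3.4 kcal/mol gives the barrier with zero-point energy, within 1.0 kcal/mol for at least four in five counted steps. On this step the rule predicts 78.9 kcal/mol, the calculation finds 78.9 kcal/mol, 0.0 kcal/mol away, inside the margin.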